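In `C[C:8]1=[CH:2][C@H:10]2[C:11](=O)[O:7][C@@H:1]1[C:3](C1CC1)=[CH:9]2>>C[c:8]1[cH:2][cH:10][cH:9][c:3](C2CC2)[cH:1]1.O=[C:11]=[O:7]`, the bridgehead C1 carries hydrogen and the ring oxygen O7, and the bridgehead C10 carries hydrogen and the carbonyl carbon C11. As drawn, from left to right, this step is a retro-Diels-Alder loss of carbon dioxide from the bicyclic adduct of a 2-pyrone and an alkyne. Three two-atom bridges link C1 and C10 in `C[C:8]1=[CH:2][C@@H:10]2[CH:9]=[C:3](C3CC3)[C@H:1]1[O:7][C:11]2=O`: an ester bridge of O7 and C11, an alkene bridge of C8 and C2, and an alkene bridge of C3 and C9. C8, next to C1, bears a methyl group, and C3, also next to C1, bears a cyclopropyl group. C2 and C9, the neighbours of C10, each bear hydrogen. The carbons C1, C8, C2, C10, C9 and C3 make up a six-membered ring with two carbon-carbon double bonds, and the ester bridge spans this ring. The bridge is attached by C1-O7 and C10-C11, and both bonds break. O7-C11 rises to a double bond, and the bridge leaves as carbon dioxide, `O=C=O`. New in `C[c:8]1[cH:2][cH:10][cH:9][c:3](C2CC2)[cH:1]1` is the benzene ring, in which C1 and C10 now bear nothing outside the ring beyond their hydrogens. Electronic energies in the gas phase, barriers from the reactant at its lowest located minimum; both levels on geometries from B3LYP-D3(BJ)/def2-SVP. 16.3 kcal/mol at B3LYP-D3(BJ)/def2-SVP, 14.4 kcal/mol at B3LYP-D3(BJ)/def2-TZVP: this step's barrier moves by -1.9 kcal/mol between the two. Of its class 357 steps are computed alike: for them that move has a median of -1.6 kcal/mol, and eight of ten lie between -2.0 kcal/mol and -1.3 kcal/mol: this step lies inside that span. To estimate the barrier at B3LYP-D3(BJ)/def2-TZVP of a next step computed alike, take its barrier at B3LYP-D3(BJ)/def2-SVP, add the median of the class and keep 0.4 kcal/mol as allowance; eight of ten or more of the counted steps lay inside. This step's own barriers, 16.3 kcal/mol at B3LYP-D3(BJ)/def2-SVP and 14.4 kcal/mol at B3LYP-D3(BJ)/def2-TZVP, differ by 1.9 kcal/mol; the sum with the median, 14.7 kcal/mol, is 0.3 kcal/mol off, within the allowance. The 357 steps counted include this step.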